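A: What does this step do to its atoms, and which bonds do I look at?

B: Begin with the groups around the reacting atoms in `COC(=O)Oc1cccc[c:2]1[O:9][C:8](SC)=[S:4]>>COC(=O)Oc1cccc[c:2]1[S:4][C:8](SC)=[O:9]`.

The step drawn here, read from left to right, is a 1,3 shift of an aryl group from oxygen to sulfur in O-aryl thiono compounds.

On the left stands a benzene ring with two neighbouring substituents. The ring carbon C2 carries O9, and the ring carbon next to C2 carries the oxygen of a methyl carbonate group. O9 is bonded to C8, a carbon with three partners: O9 by a single bond, S4 by a double bond, and the sulfur of a methylthio group by a single bond. This C8 with its terminal sulfur is the thiono carbon of the reactant.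

On the right stands an isomer of that molecule, and neither side carries a formal charge. The ring carbon C2 now carries S4, S4 is bonded to C8, and C8 is a carbonyl carbon with O9 as its oxygen and the methylthio sulfur as its third partner.

Now the bonds. C2-S4 forms, a new link between the ring and sulfur. C2-O9 breaks, and the ring carbon has lost its bond to that oxygen. Within the three-atom unit, O9-C8 rises to a double bond and C8-S4 drops to a single bond. On the left, O9 bridges C2 and C8 while S4 is terminal; on the right, S4 is the bridge and O9 is terminal.

The energies are electronic, in the gas phase; reaction energies are differences between the reactant and the product, each at its lowest located minimum; one set of geometries, optimised at B3LYP-D3(BJ)/def2-SVP, serves both levels. For this step the calculation gives a reaction energy of -13.3 kcal/mol at B3LYP-D3(BJ)/def2-SVP and of -16.2 kcal/mol at B3LYP-D3(BJ)/def2-TZVP: the reaction energy shifts by -2.9 kcal/mol. Among the 253 steps counted for this class, shifts run from -2.9 kcal/mol to -2.2 kcal/mol in eight cases of ten, with a median of -2.4 kcal/mol; this step, one of those counted, lies at the lower end of that span. As to a further step of the class, the reaction energy at B3LYP-D3(BJ)/def2-TZVP is estimated as the one at B3LYP-D3(BJ)/def2-SVP less 2.4 kcal/mol, usually to within 0.5 kcal/mol (how far that span reaches from its median); it is the shift's spread that the margin measures: how near either level comes to the true value is another matter. Worked on this step, -13.3 kcal/mol less 2.4 kcal/mol makes -15.7 kcal/mol; the value computed at B3LYP-D3(BJ)/def2-TZVP is -16.2 kcal/mol, 0.5 kcal/mol away, inside the margin; the rule aside, 2.9 kcal/mol separates the value at B3LYP-D3(BJ)/def2-SVP from the value at B3LYP-D3(BJ)/def2-TZVP.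

How often such an estimate holds was counted on some computed cases of the class; for further cases it may hold less often.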